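Consider the closure `C/[CH:8]=[C:2](\O)[CH:1]=[O:3]>>C[C@H:8]1[C@@H:1]2[O:3][C@@:2]21O`, in which one open-chain molecule becomes one bicyclic molecule. How high is the barrier, and what is the reaction energy? The RGD1 data set reports no path followed from this saddle point at a DFT level; it assigned the saddle point to this reaction with a trained classifier. The saddle point and the energies are the set's: electronic energies at B3LYP-D3/TZVP in the gas phase, each side as the set optimised it. Ours, at B3LYP-D3(BJ)/def2-SVP on the set's geometries, are the bond orders (Wiberg, IAO basis) and the IAO charges.

Which bonds change? In the reactant the chain runs C8, C2, C1, O3, with a hydroxyl group on C2 and a methyl group on C8. In the product C1-C8 is a new bond and C2-O3 is a new bond. C2-C8 drops to a single bond and C1-O3 drops to a single bond. The product therefore holds two three-membered rings that share the bond between C1 and C2. At the transition state the reacting atoms form a ring of four atoms.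

How high should the climb be? The forecaster reasoned that the product gives up both double bonds for two ring bonds of poor quality, and that the saddle point should stand above such a product. It reasoned that the hydroxyl group could support positive character on C2, and that this should ease the barrier only slightly.

What should the saddle point look like? The forecaster thought that the hydroxyl group would help oxygen to attack C2, and that this contact should be close to a bond. It expected the carbon-carbon contact to stay long, because the methyl-bearing end would have to twist.

The computed climb is a barrier of 90.8 kcal/mol above the reactant. The blind forecast of 88.0 kcal/mol for the barrier was 2.8 kcal/mol too low. For the change between the two sides the calculation gives a 70.9 kcal/mol reaction energy. The way back has a reverse barrier of 19.8 kcal/mol above the product.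

How far apart are the bonding atoms? The optimised saddle point has lengths of 1.84 Å for C1-C8 and 2.03 Å for C2-O3 at the transition state. On the carbon-carbon distance: the forecast of 2.05 Å for C1-C8 was 0.21 Å too long. For the contact to oxygen, the forecast of 1.55 Å for C2-O3 was 0.48 Å too short. The bond orders compare the two: at the transition state, C1-C8 is further along than C2-O3, because the bond order of C2-O3 at the transition state, 0.42, is smaller than that of C1-C8, 0.65.

Answer: a barrier of 90.8 kcal/mol above the reactant at B3LYP-D3/TZVP; a reaction energy of 70.9 kcal/mol at B3LYP-D3/TZVP.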